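A: On seeing the structures, the forecaster thought of a cyclic rearrangement in which several bonds change at once. The reactant is `C=C(CC(C)O)C(N)=O` and the product is `C=CCC(=C)C(N)(O)O`.

B: Let me read the drawing with labels: `C=C(C[CH:5]([OH:3])[CH3:1])[C:9](N)=[O:8]>>C=C(C[CH:5]=[CH2:1])[C:9](N)([OH:8])[OH:3]`. C9-O3 forms and O8-H1 forms. C1-H1 breaks and C5-O3 breaks. The drawn carbonyl C9-O8 drops to a single bond, and C5-C1 rises to a double bond. What ring do the reacting atoms make?

A: A ring of six atoms: H1, C1, C5, O3, C9 and O8. The forecaster pictured a second ring as well, since O3 would have to bridge C5 and C9 across the atoms between them. It reasoned that such a doubly cyclic arrangement would cost energy.

B: What else did it count on the cost side?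

A: The forecaster judged the bond from the methyl carbon to hydrogen to be strong and unactivated. It thought the bond from C5 to oxygen would be strong too. The forecaster argued that the carbonyl group is stabilised by the neighbouring nitrogen and by conjugation with the adjacent alkene, and that making C9 saturated would give all of this up.

B: And on the other side of the balance?

A: The forecaster reasoned that the new alkene and the two new bonds to oxygen would fall short of what is given up. It concluded that the product should sit above the reactant, so the transition state should be product-like. From that it expected the bond from C5 to O3 to be largely broken. It expected the bond from C9 to O3 to be advanced though still stretched beyond a normal single bond. For the barrier it expected a very high value.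

B: Then to the saddle point itself. What are the four distances?

A: The calculation gives 1.95 Å for C9-O3 and 1.19 Å for O8-H1 and 1.45 Å for C1-H1 and 1.96 Å for C5-O3 at the transition state.

B: Before any bond orders, what kind are they?

A: A word on definitions: the bond orders are of Wiberg's kind, in the IAO basis and the charges are IAO charges, at B3LYP-D3(BJ)/def2-SVP on the data set's geometries. At the oxygen that changes partner the calculation gives a C5-O3 bond order of 0.43 at the transition state and a C9-O3 bond order of 0.36. At the hydrogen it gives a C1-H1 bond order of 0.38 and an O8-H1 bond order of 0.46.

B: How far has each bond come, as a share of its change?

A: For the oxygen: C5-O3 stands at 56% of its change in bond order, and C9-O3 stands at 39% of its change in bond order. For the hydrogen: C1-H1 stands at 61% of its change in bond order, and O8-H1 stands at 55% of its change in bond order. Averaged, the four forming and breaking bonds have made 52% of their change in bond order on average, and the calculation gives a synchronicity of 0.91 at the transition state.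

B: Now the energies. What is the convention?

A: For all of them: unless something else is named, an energy here is an electronic energy at B3LYP-D3/TZVP in the gas phase, and a barrier is counted from the reactant as the data set optimised it on its own. The energies are the RGD1 data set's own, at B3LYP-D3/TZVP; the set assigned the saddle point to this reaction with a trained classifier and reports no path followed from it at a DFT level; bond orders and charges are ours, at B3LYP-D3(BJ)/def2-SVP on the data set's geometries.

B: How high is the climb?

A: The calculation gives a 74.3 kcal/mol barrier in electronic energy at B3LYP-D3/TZVP in the gas phase (above the reactant as the data set optimised it on its own).

B: And the two sides against each other?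

A: The calculation gives a reaction energy of 26.7 kcal/mol in electronic energy at B3LYP-D3/TZVP in the gas phase (between the molecules of the two sides, each as the data set optimised it on its own). For the way back it gives a reverse barrier of 47.6 kcal/mol in electronic energy at B3LYP-D3/TZVP in the gas phase (above the product as the data set optimised it on its own).

B: Then the verdicts, guess by guess. The barrier?

A: On the barrier: the blind forecast of 68.0 kcal/mol for the barrier in electronic energy at B3LYP-D3/TZVP in the gas phase (above the reactant as the data set optimised it on its own) came out 6.3 kcal/mol too low.

B: The look of the transition state?

A: On its position: the blind forecast that the transition state would be late does not hold: the transition state is central.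

B: The forming bond to O3?

A: On that length: the blind forecast of 1.85 Å for C9-O3 at the transition state came out 0.10 Å too short, which counts as a hit.

B: And the breaking one?

A: On that length: the forecast of 2.05 Å for C5-O3 came out 0.09 Å too long, which counts as a hit.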